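`COc1ccc([S@@:4](=O)[O:6][CH2:7][C:8]#[CH:9])cc1`

Every member of this series carries the same chain on oxygen. O6 is bonded to S4 on one side and to the methylene carbon C7 on the other, C7 is bonded to C8, and C8 is triply bonded to the terminal carbon C9. Besides O6, S4 holds a doubly bonded oxygen and one further group, and that group is what varies. The 4-methoxyphenyl member has the structure `C#CCO[S@](=O)c1ccc(OC)cc1`, and its step is drawn as `COc1ccc([S@@:4](=O)[O:6][CH2:7][C:8]#[CH:9])cc1>>COc1ccc([S@:4](=O)([CH:9]=[C:8]=[CH2:7])=[O:6])cc1`.

Reading the two sides of that drawing, C9-S4 forms and C7-O6 breaks. O6-S4 rises to a double bond, and C8-C7 rises to a double bond. The bond between C9 and C8, drawn triple on the left, is drawn double on the right. The chain leaves O6 at C7 and reaches S4 at C9, and the reacting atoms form a ring of five atoms at the transition state.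

The group that varies stands directly on S4, the atom that takes up the new bond, and in each member a carbon of that group is bonded to S4. Four members have a benzene ring there, and the difference lies at the ring position opposite the sulfur: a methoxy group in the structure above, an acetyl group in `[CH:9]#[C:8][CH2:7][O:6][S@:4](=O)c1ccc(C(C)=O)cc1`, a chlorine in `[CH:9]#[C:8][CH2:7][O:6][S@:4](=O)c1ccc(Cl)cc1` and a nitro group in `[CH:9]#[C:8][CH2:7][O:6][S@@:4](=O)c1ccc([N+](=O)[O-])cc1`. Three members have a carbon with single bonds alone on S4. In `[CH:9]#[C:8][CH2:7][O:6][S@:4](=O)C(C)(C)C` that carbon bears three methyl groups, in `[CH:9]#[C:8][CH2:7][O:6][S@:4](=O)COC` it bears a methoxy group, and in `[CH:9]#[C:8][CH2:7][O:6][S@@:4](=O)C1OCCO1` it sits between two oxygens in a ring of five atoms. In `[CH:9]#[C:8][CH2:7][O:6][S@@:4](=O)C#N` the carbon on S4 is triply bonded to nitrogen.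

Three things are open: what energy separates the two sides of the step, how high the barrier stands, and which quantity goes along with it from member to member.

Take the reaction energy to begin with. Energies are given in electronic energy at ωB97M-V/def2-TZVP//B3LYP-D3(BJ)/def2-SVP in the gas phase, unless something else is named, and a barrier is counted from the reactant at its lowest located minimum. The calculation gives a reaction energy of -14.9 kcal/mol in electronic energy between the separate, relaxed molecules of the two sides at ωB97M-V/def2-TZVP//B3LYP-D3(BJ)/def2-SVP in the gas phase for the 4-methoxyphenyl member. The acetyl-bearing ring comes with a reaction energy of -14.1 kcal/mol in electronic energy between the separate, relaxed molecules of the two sides at ωB97M-V/def2-TZVP//B3LYP-D3(BJ)/def2-SVP in the gas phase for the 4-acetylphenyl member. Turning to the group with two ring oxygens, one reaches a reaction energy of -12.9 kcal/mol in electronic energy between the separate, relaxed molecules of the two sides at ωB97M-V/def2-TZVP//B3LYP-D3(BJ)/def2-SVP in the gas phase for the 1,3-dioxolan-2-yl member. The group with three methyl groups brings a reaction energy of -14.3 kcal/mol in electronic energy between the separate, relaxed molecules of the two sides at ωB97M-V/def2-TZVP//B3LYP-D3(BJ)/def2-SVP in the gas phase for the tert-butyl member. The chlorine-bearing ring stands at a reaction energy of -14.4 kcal/mol in electronic energy between the separate, relaxed molecules of the two sides at ωB97M-V/def2-TZVP//B3LYP-D3(BJ)/def2-SVP in the gas phase for the 4-chlorophenyl member. The nitro-bearing ring shows a reaction energy of -13.8 kcal/mol in electronic energy between the separate, relaxed molecules of the two sides at ωB97M-V/def2-TZVP//B3LYP-D3(BJ)/def2-SVP in the gas phase for the 4-nitrophenyl member. The methoxy group on its single carbon comes with a reaction energy of -15.1 kcal/mol in electronic energy between the separate, relaxed molecules of the two sides at ωB97M-V/def2-TZVP//B3LYP-D3(BJ)/def2-SVP in the gas phase for the methoxymethyl member. The triply bonded group on S4 has a reaction energy of -10.1 kcal/mol in electronic energy between the separate, relaxed molecules of the two sides at ωB97M-V/def2-TZVP//B3LYP-D3(BJ)/def2-SVP in the gas phase for the cyano member.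

Do the barriers run with these eight values? Across the series the barrier in electronic energy above the reactant at its lowest located minimum at ωB97M-V/def2-TZVP//B3LYP-D3(BJ)/def2-SVP in the gas phase goes up as the reaction energy in electronic energy between the separate, relaxed molecules of the two sides at ωB97M-V/def2-TZVP//B3LYP-D3(BJ)/def2-SVP in the gas phase goes up. A line through the 8 members gives the barrier in electronic energy above the reactant at its lowest located minimum at ωB97M-V/def2-TZVP//B3LYP-D3(BJ)/def2-SVP in the gas phase a slope of 2.0 kcal/mol per kcal/mol against the reaction energy in electronic energy between the separate, relaxed molecules of the two sides at ωB97M-V/def2-TZVP//B3LYP-D3(BJ)/def2-SVP in the gas phase, with r squared 0.91 and a scatter of 0.9 kcal/mol. What does such a line say of a member left out of the fit? A line against the reaction energy in electronic energy between the separate, relaxed molecules of the two sides at ωB97M-V/def2-TZVP//B3LYP-D3(BJ)/def2-SVP in the gas phase that was fitted without the cyano member puts the barrier in electronic energy above the reactant at its lowest located minimum at ωB97M-V/def2-TZVP//B3LYP-D3(BJ)/def2-SVP in the gas phase of that member at 30.9 kcal/mol, which came out 6.6 kcal/mol too low.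

Now the barriers themselves, set side by side in pairs. The barrier in electronic energy above the reactant at its lowest located minimum at ωB97M-V/def2-TZVP//B3LYP-D3(BJ)/def2-SVP in the gas phase for the 4-methoxyphenyl member, 27.6 kcal/mol, and that for the 4-acetylphenyl member, 28.1 kcal/mol, are about the same. Across two kinds of carbon on S4, the barrier in electronic energy above the reactant at its lowest located minimum at ωB97M-V/def2-TZVP//B3LYP-D3(BJ)/def2-SVP in the gas phase for the tert-butyl member, 27.9 kcal/mol, and that for the 4-chlorophenyl member, 28.2 kcal/mol, are about the same. A further pair sets a ring beside an open chain, and the barrier in electronic energy above the reactant at its lowest located minimum at ωB97M-V/def2-TZVP//B3LYP-D3(BJ)/def2-SVP in the gas phase for the 4-nitrophenyl member, 28.5 kcal/mol, and that for the methoxymethyl member, 27.5 kcal/mol, are about the same. Beside these pairs stands a 29.0 kcal/mol barrier in electronic energy above the reactant at its lowest located minimum at ωB97M-V/def2-TZVP//B3LYP-D3(BJ)/def2-SVP in the gas phase for the 1,3-dioxolan-2-yl member. The highest barrier in electronic energy above the reactant at its lowest located minimum at ωB97M-V/def2-TZVP//B3LYP-D3(BJ)/def2-SVP in the gas phase in the series is 37.5 kcal/mol, for the cyano member. The series as a whole spans a range of 10.0 kcal/mol between the lowest and the highest value of the barrier in electronic energy above the reactant at its lowest located minimum at ωB97M-V/def2-TZVP//B3LYP-D3(BJ)/def2-SVP in the gas phase in the series.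

Does the reaction energy go along with the barrier here?

Among the eight members, in every pair that differs in both, the lower barrier in electronic energy above the reactant at its lowest located minimum at ωB97M-V/def2-TZVP//B3LYP-D3(BJ)/def2-SVP in the gas phase goes with the lower reaction energy between the separate, relaxed molecules of the two sides.

The transition state itself comes next. By bond order is meant the Wiberg bond order in the IAO basis, by charge the IAO charge, at B3LYP-D3(BJ)/def2-SVP. The quantity to read at that point is the charge on S4, the atom that carries the varied group. The calculation finds a charge of 1.62 e on S4 at the transition state of the 4-methoxyphenyl member and a charge of 1.65 e on S4 at the transition state of the 4-acetylphenyl member. The other two ring-bearing members carry a charge of 1.64 e on S4 at the transition state of the 4-chlorophenyl member and a charge of 1.67 e on S4 at the transition state of the 4-nitrophenyl member. Two of the members with single-bonded carbon have a charge of 1.55 e on S4 at the transition state of the 1,3-dioxolan-2-yl member and a charge of 1.57 e on S4 at the transition state of the tert-butyl member. The remaining two show a charge of 1.60 e on S4 at the transition state of the methoxymethyl member and a charge of 1.57 e on S4 at the transition state of the cyano member.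

Does the charge on S4 at the transition state go along with the barrier?

Among the eight members, in every pair that differs in both, the lower barrier in electronic energy above the reactant at its lowest located minimum at ωB97M-V/def2-TZVP//B3LYP-D3(BJ)/def2-SVP in the gas phase goes with the more positive charge on S4 at the transition state; in three further pairs the barrier differs though that charge does not.

The two bonds drawn as forming and breaking remain to be read. The transition state is central in all eight members. How far has each of them come? C9-S4 has made 77% of its change in bond order at the transition state of the 4-methoxyphenyl member, while C7-O6 has made 18% of its change in bond order. At the transition state of the 4-methoxyphenyl member, C9-S4 is further along than C7-O6. The computed structure there has C9-S4 at 1.98 Å at the transition state of the 4-methoxyphenyl member. And the cyano member? Its saddle point has C9-S4 at 2.29 Å at the transition state of the cyano member. C9-S4 has made 41% of its change in bond order, and C7-O6 has made 52% of its change in bond order.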